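`[CH:3]#[N+:4][NH-:5].CC(=O)O[CH:9]=[CH2:2]`

I start with the bonds. C3-C9 forms. N5-C2 forms. Those are the two new bonds, and the drawn structures show nothing that breaks outright.

Now the molecules. One partner is `[CH:3]#[N+:4][NH-:5]`, a chain of three heavy atoms. C3 sits at one end and carries a hydrogen. N4 in the middle has the positive formal charge. N5 at the other end has the negative one and a hydrogen. The other partner is `CC(=O)O[CH:9]=[CH2:2]`, a vinyl group hung on the oxygen of an acetate. C9 is the carbon that bears this oxygen. C2 is the terminal methylene carbon.

I pair the ends. C3 goes to C9, the oxygen-bearing carbon. N5 goes to C2. The product is `CC(=O)O[C@@H:9]1[CH:3]=[N:4][NH:5][CH2:2]1`, and I count its ring as drawn: C9, C3, N4, N5, C2, five members. The acetate stays on C9, which is now a stereocentre.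

What else changes in the drawing? C3-N4 is a triple bond in the reactant and a double bond in the product. C9-C2 drops to a single bond. I keep my eye on the two new bonds.

My questions, then. How high is the barrier? Where on the path does the transition state lie? Do the two new bonds change together, or one after the other? Does the path have one stage or several? I answer none of them yet. I walk the path.

Conventions come now, stated once: charges are IAO charges and bond orders are Wiberg bond orders in the IAO basis. And for what follows, energies are given in electronic energy at B3LYP-D3(BJ)/def2-SVP in the gas phase, unless something else is named, and a barrier is counted from the complex of the two partners.

I begin at the reactant end and look at the two gaps, from C3 across to C9 and from N5 across to C2. In the calculation, 2% into the stretch of the path in which the bonds change, the electronic energy at B3LYP-D3(BJ)/def2-SVP in the gas phase stands at 5.7 kcal/mol above the complex of the two partners; C3-C9 is 2.68 Å long (bond order 0.06), N5-C2 is 2.63 Å long (0.06).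

Next I want the top. Where is it? The computed path says that the transition state comes at 36% of the stretch of the path in which the bonds change. I look at the same two gaps there: 36% into the stretch of the path in which the bonds change, the electronic energy at B3LYP-D3(BJ)/def2-SVP in the gas phase stands at 11.9 kcal/mol above the complex of the two partners; C3-C9 is 2.31 Å long (bond order 0.28), N5-C2 is 2.31 Å long (0.27). On its position, judged by how far the bond changes have come, the transition state is early.

Now the sequence question. At this place I compare the two contacts, and at the transition state, C3-C9 and N5-C2 are about equally far along. I check the midpoints of change as well: C3-C9 is half changed at 51% of the stretch of the path in which the bonds change, and N5-C2 is half changed at 52% of that stretch. As for the shape of the profile, the path runs in one stage.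

The height of the climb is next. The geometry level yields a barrier of 11.9 kcal/mol in electronic energy above the complex of the two partners at B3LYP-D3(BJ)/def2-SVP in the gas phase. A single-point energy on the same geometries gives a barrier of 13.0 kcal/mol in electronic energy above the complex of the two partners at ωB97M-V/def2-TZVP//B3LYP-D3(BJ)/def2-SVP in the gas phase.

One place is left, the product end. There I look at the closing ring and ask how long the two new bonds are and where the energy stands. Close to the end, 97% into the stretch of the path in which the bonds change, the electronic energy at B3LYP-D3(BJ)/def2-SVP in the gas phase stands at 42.9 kcal/mol below the complex of the two partners; C3-C9 is 1.62 Å long (bond order 0.94), N5-C2 is 1.68 Å long (0.91).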